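The bonds to be made and broken are read off the reaction as drawn: `C(=C)(C)[C@H]1C[C@H]2[C@@](CC1)(O2)/[CH:6]=[N:7]/c1ccc(cc1)F.[C:11]([C@H]1[N:10](CCC1)[C:3]1=[CH:8]CCCC1)([OH:1])=O>>C=C(C)[C@@H]1CC[C@@]2([C@@H](O2)C1)[C@H:6]([C@@H:8]1CCCC/[C:3]1=[N+:10]1\[C@@H](CCC1)[C:11]([O-:1])=O)[NH:7]c1ccc(cc1)F`. Two bonds form, C6-C8 and N7-H1, and one breaks, H1-O1. In the same step C3-C8 drops to a single bond, C6-N7 becomes single, and N10-C3 turns into a double bond. H1 is bonded to O1 in the reactant and to N7 in the product. The product carries a formal positive charge on N10 and a formal negative charge on O1, within one molecule. The three-membered oxygen ring on the carbon bonded to C6 is drawn intact on both sides. As drawn, the step is an addition of a proline enamine to an imine.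

How high is the saddle point of this step? How far does that figure move with the kind of energy, and how far with the zero of the count? Throughout, the zero is the separated molecules, with gas-phase electronic energy, unless noted. The neural network potential OrbMol v2 produced structures and energies. The computation finds a 2.4 kcal/mol barrier above the isolated molecules, in electronic energy for this saddle point. One starting conformer stands behind the barrier.

In the treatment of low modes after Grimme, each vibration's entropy lies between that of a harmonic oscillator and that of a free rotor, the softer vibrations coming closer to the rotor, while zero-point energy and enthalpy stay harmonic. Turning to free energy, on the scale of free energy (1 atm, 298 K, Grimme's treatment of low modes), the barrier from the separate molecules stands 16.9 kcal/mol above its value in electronic energy. The saddle point then shows a 19.3 kcal/mol barrier above the separate molecules, in free energy.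

What of the zero? From the complex of both partners the electronic barrier is 14.0 kcal/mol higher than from the separated molecules. This second zero carries a 16.4 kcal/mol barrier above the complex of the two partners, in electronic energy. Beside it stands a 17.7 kcal/mol barrier above the partners' complex, in free energy.

The step has a reaction energy that comes to -0.4 kcal/mol between the path's two minima (the zero here is the complex, not the separate molecules), in electronic energy. The potential mimics ωB97M-V with def2-TZVPD. The energy of the saddle point was lowered by three tenths of a kcal/mol, a shift fitted to DFT on steps of this kind.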